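Exam question: in the reaction `[CH:4]#[N+:8][CH2-:5].CO/[CH:1]=[CH:3]/C#N>>CO[C@H:1]1[CH2:5][N:8]=[CH:4][C@@H:3]1C#N`, which bonds change between which atoms, what barrier does each of two kinds of calculation give, and what allowance belongs to a next step of the same class?

On C1 of `CO/[CH:1]=[CH:3]/C#N` sits a methoxy group and on C3 a cyano group; each of these two alkene carbons also carries one hydrogen, and the two groups stand trans across the double bond as drawn. The other molecule, `[CH:4]#[N+:8][CH2-:5]`, carries only hydrogens on its carbons: C4 bears one and C5 bears two. Its middle atom, N8, has the formal positive charge and a triple bond to C4, while C5 is a methylene end with the formal negative charge.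

The step drawn here, read from left to right, is a 1,3-dipolar cycloaddition of a nitrile ylide to an alkene.

The reacting ends of the ylide are C4 and C5, and those of the alkene are C3 and C1. Two bonds form: C4-C3, which joins the end bearing one hydrogen to the carbon with the cyano group, and C5-C1, which joins the methylene end to the carbon with the methoxy group. C3-C1 drops to a single bond in the same step. The methoxy and cyano groups stay on their carbons.

What is new in the product is a five-membered ring with one nitrogen, in which the formal charges are gone and N8 has a double bond to C4. C1 and C3 are now stereocentres, each bearing one hydrogen and its original group.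

Gas phase, electronic energies, barriers from the separated molecules; the geometries come from B3LYP-D3(BJ)/def2-SVP.

The barrier of this step: 13.4 kcal/mol at B3LYP/def2-SVP; 7.4 kcal/mol at B3LYP-D3(BJ)/def2-SVP; the move, -6.0 kcal/mol.

For that change the class's median is -7.1 kcal/mol over 102 steps computed alike; eight of ten lie between -8.1 kcal/mol and -6.3 kcal/mol; this step lies over the upper end of that span.

A next step of this class computed alike: its barrier at B3LYP/def2-SVP plus the class's median, give or take 1.0 kcal/mol, is what to expect at B3LYP-D3(BJ)/def2-SVP: it held in eight of ten or more of these steps.

For this step the sum is 6.3 kcal/mol and the barrier at B3LYP-D3(BJ)/def2-SVP 7.4 kcal/mol: 1.1 kcal/mol apart, outside the allowance.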